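Put yourself in the forecaster's seat: the first thought on seeing these two structures was that nothing in them should make the step easy. Here is the starting material, `N/[N:1]=[C:6](\N)C[C:4](=O)[NH:5]O`, and here is what it has to become, `N[N:1]([C@@:6]1(N)C[C:4]1=O)[NH:5]O`. Take a moment to read the labels. C4 is the carbonyl carbon, N5 is the nitrogen next to it that carries the hydroxyl group, C6 is the imine carbon with its amino group, and N1 is the imine nitrogen, itself bonded to a further amino group. A methylene group links C4 and C6.

What has to happen? C4-C6 forms, and with the methylene carbon that closes a three-membered ring. N5-C4 breaks. N5-N1 forms, so the nitrogen with the hydroxyl group moves from carbon to nitrogen. C6-N1, drawn double in the reactant, drops to a single bond. The four reacting atoms make up a ring of four at the transition state.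

How did the forecaster reason from there? The forecaster thought that the amide bond to be broken should be a strong one and costly to break. The new nitrogen-nitrogen bond was expected to be weak, the small ketone ring was expected to be poor in energy, and the double bond between carbon and nitrogen would be given up. The forecaster therefore expected the product to lie well above the reactant, and reasoned that the transition state should then look like the product. Out of that came four guesses: a very high barrier, a late saddle point, an old amide bond stretched a long way, and a new nitrogen-nitrogen contact already close to its final length.

Now to what this level of theory gives. Start with geometry, since you can picture it. The saddle point shows lengths of 1.57 Å for C4-C6 and 1.80 Å for N5-N1 and 1.61 Å for N5-C4 at the transition state. For scale, the amide bond starts from an N5-C4 distance of 1.36 Å at the reactant end of the path, and the new nitrogen-nitrogen bond ends at an N5-N1 distance of 1.40 Å at the product end of the path. Which motion carries the molecule over the top? The saddle point has a single imaginary frequency of 281i cm-1, and in it N5-N1 makes up 75% of the stretching of the three forming and breaking bonds in the imaginary mode.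

You will also want to know how much of each bond is there. A word on definitions: the charges are IAO charges and the bond orders are of Wiberg's kind, in the IAO basis. On that footing, C4-C6 has made 83% of its change in bond order at the transition state, while N5-C4 has made 45% of its change in bond order. For the nitrogen-nitrogen contact, N5-N1 has made 59% of its change in bond order. As an overall figure, the three forming and breaking bonds have made 62% of their change in bond order on average. And as for the course of the path, the path has a single stage.

Next the energies, and a convention for them: counted from the minimum at the reactant end of the path, in electronic energy, in the gas phase, at B3LYP-D3(BJ)/def2-SVP: so every barrier here is meant unless something else is named. The molecule faces a 109.9 kcal/mol barrier. Beyond the saddle point the path ends with a reaction energy of 79.7 kcal/mol between the minima at the two ends of the path at B3LYP-D3(BJ)/def2-SVP.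

So how do the four guesses stand, item by item? On the height of the climb, the blind forecast of 62.0 kcal/mol for the barrier at B3LYP-D3(BJ)/def2-SVP came out 47.9 kcal/mol too low. On where the saddle point lies along the path, the blind forecast that the transition state would be late holds: the saddle point is late. On the new bond between the two nitrogens, the blind forecast of 1.70 Å for N5-N1 at the transition state came out 0.10 Å too short, which counts as a hit. On the old amide bond, the forecast of 2.10 Å for N5-C4 came out 0.49 Å too long.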